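The forecaster reasoned from `[N-:5]=[N+:9]=[O:7].C/[CH:3]=[CH:6]\C1CCC1>>C[C@H:3]1[O:7][N:9]=[N:5][C@H:6]1C1CCC1` that nitrous oxide would be a reluctant partner for a simple alkene. As drawn, from left to right, this step is a 1,3-dipolar cycloaddition of nitrous oxide to an alkene. Partner A is `[N-:5]=[N+:9]=[O:7]`, which bears N5, O7 and N9, and partner B is `C/[CH:3]=[CH:6]\C1CCC1`, which bears C3 and C6. In partner A, N9 stands between N5 and O7. In partner B the methyl group stands on C3 and the cyclobutyl ring on C6. Two bonds form, O7-C3 and N5-C6, and each of them joins one partner to the other. The drawn product holds a five-membered ring.

The forecaster thought that partner A would have to bend substantially on the way to that ring. It reasoned that the barrier from the complex of the two partners would be governed by that reluctance. It judged that N5 would be the more nucleophilic end of partner A, which is probably mistaken, since in nitrous oxide that end is usually taken to be the oxygen. The forecaster expected O7-C3 to stand longer than N5-C6 at the transition state. The forecaster pictured that transition state as central.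

A sceptic has to test these claims one at a time. What has to be known first is whether anything stops along the way, since an intermediate would change every later question. The path has a single stage.

What, then, does the saddle point measure? Take the oxygen end. The optimised structure has O7-C3 measuring 2.10 Å at the transition state. The forecast of 2.30 Å for O7-C3 is 0.20 Å longer than the calculated value. The nitrogen end needs its own check, and the calculation reports N5-C6 measuring 2.03 Å. The forecast of 2.08 Å for N5-C6 is 0.05 Å longer than the calculated value and counts as a hit.

What do those distances have to be compared with? The finished ring has O7-C3 measuring 1.45 Å at the product end of the path and N5-C6 measuring 1.48 Å.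

How far has the bonding itself gone by the saddle point? That question needs a measure other than distance. By bond order is meant the Wiberg bond order in the IAO basis, by charge the IAO charge, at B3LYP-D3(BJ)/def2-SVP. The bond order of O7-C3 at the transition state, 0.32, is smaller than that of N5-C6, 0.43. The bonds inherited from the partners carry a bond order of 1.39 for O7-N9 at the transition state, a bond order of 1.45 for C3-C6 and a bond order of 2.09 for N5-N9. O7-C3 has covered 35% of the way to its product bond order, and N5-C6 has covered 44% of the way to its product bond order. On average the two forming bonds stand at 40% of their change in bond order. The blind forecast that the transition state would be central does not hold: the saddle point is early.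

What does reaching that point cost? Energies now have to be pinned down, and their terms of reference with them. The level is ωB97M-V/def2-TZVP//B3LYP-D3(BJ)/def2-SVP in the gas phase, the energies are given in electronic energy and a barrier is counted from the complex of the two partners, unless something else is named. Start with the deformation of each partner. The electronic distortion energy of partner A at B3LYP-D3(BJ)/def2-SVP in the gas phase, 34.6 kcal/mol, is larger than that of partner B, 9.1 kcal/mol. Against the deformation stands an electronic interaction energy of -21.6 kcal/mol between the two distorted partners at the transition state at B3LYP-D3(BJ)/def2-SVP in the gas phase.

Which orbitals face each other across the two partners? Partner B offers the HOMO of partner B at -6.5 eV at B3LYP-D3(BJ)/def2-SVP, and partner A offers the LUMO of partner A at -0.5 eV at B3LYP-D3(BJ)/def2-SVP. The opposite pairing has the HOMO of partner A at -9.4 eV at B3LYP-D3(BJ)/def2-SVP and the LUMO of partner B at 0.5 eV at B3LYP-D3(BJ)/def2-SVP. The gap from the HOMO of partner A to the LUMO of partner B at B3LYP-D3(BJ)/def2-SVP, 9.8 eV, is larger than the gap from the HOMO of partner B to the LUMO of partner A at B3LYP-D3(BJ)/def2-SVP, 6.0 eV.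

Which way does charge actually travel? Partner B has given up 0.19 e of charge at the transition state. One alkene carbon can be checked on its own, from one end of the story to the saddle point. The calculation has C3 with a charge of -0.14 e at the reactant end of the path and C3 with a charge of -0.06 e at the transition state.

Two energies remain to be asked for. What separates the two ends of the path? The calculation arrives at a reaction energy that comes to -11.5 kcal/mol between the minima at the two ends of the path, in electronic energy at ωB97M-V/def2-TZVP//B3LYP-D3(BJ)/def2-SVP in the gas phase. And how high is the climb itself? The saddle point stands at a 30.3 kcal/mol barrier above the complex of the two partners, in electronic energy at ωB97M-V/def2-TZVP//B3LYP-D3(BJ)/def2-SVP in the gas phase. The blind forecast of 31.0 kcal/mol for the barrier in electronic energy above the complex of the two partners at ωB97M-V/def2-TZVP//B3LYP-D3(BJ)/def2-SVP in the gas phase lies 0.7 kcal/mol over the calculated value and counts as a hit.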